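`[CH:3]#[N+:5][S-:4].CO[C@@H](C)[CH:2]=[O:6]`

Two bonds have to be made, C3-O6 and S4-C2, and two multiple bonds, C3-N5 and O6-C2, have to be reduced by one order each, in this reaction: `[CH:3]#[N+:5][S-:4].CO[C@@H](C)[CH:2]=[O:6]>>CO[C@@H](C)[C@H:2]1[S:4][N:5]=[CH:3][O:6]1`. As drawn, from left to right, this step is a 1,3-dipolar cycloaddition of a nitrile sulfide to a carbonyl group.

What does the nitrile sulfide look like? In `[CH:3]#[N+:5][S-:4]` a chain of three atoms runs from C3 through N5 to S4. C3 bears one hydrogen and no other substituent, and a triple bond joins it to N5. N5 carries the formal positive charge and S4 the formal negative charge, and S4 has no further neighbour.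

What does the carbonyl compound bring? `CO[C@@H](C)[CH:2]=[O:6]` is an aldehyde. Its carbonyl carbon C2 bears one hydrogen and a double bond to O6. The third neighbour of C2 is a stereocentre, drawn with one configuration, which bears a methoxy group, a methyl group and a hydrogen. That stereocentre stands outside the reacting atoms, and its substituents stay as drawn on both sides of the arrow.

Which ends meet? The carbon end of the chain, C3, meets the oxygen O6, and the sulfur end, S4, meets the carbonyl carbon C2. C3-O6 is a new bond and S4-C2 is a new bond. C3-N5 becomes a double bond, and O6-C2 drops to a single bond.

What is new in the product? `CO[C@@H](C)[C@H:2]1[S:4][N:5]=[CH:3][O:6]1` holds a five-membered ring of C2, S4, N5, C3 and O6, with no formal charge on any atom. C2 is now a stereocentre bearing hydrogen, S4, O6 and the side chain, and C3 bears hydrogen and O6.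

Counted from the separated molecules: electronic energies, gas phase, geometries from B3LYP-D3(BJ)/def2-SVP throughout. From M06-2X/def2-TZVP to ωB97M-V/def2-TZVP this step's barrier goes from 5.8 kcal/mol to 4.3 kcal/mol: by -1.5 kcal/mol. In its class, 42 steps computed alike, the same change comes to -1.9 kcal/mol in the median and to between -2.5 kcal/mol and -1.4 kcal/mol in eight of ten: this step lies inside that span. The barrier at M06-2X/def2-TZVP with the class's median added came within 0.6 kcal/mol of the barrier at ωB97M-V/def2-TZVP in eight of ten or more of these steps: allow for as much on a next step of the class. For this step the sum is 3.9 kcal/mol and the barrier at ωB97M-V/def2-TZVP 4.3 kcal/mol: 0.4 kcal/mol apart, within the allowance; without the median added the miss is 1.5 kcal/mol; this step is one of the 42 steps counted.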